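`[CoH:4]<-1(<-[CH:5](=[CH2:6]1)[C@@]1(C)C(O)=C(C)C(S1)=O)(<-[C-]#[O+])(<-[C-:3]#[O+])<-[P:1](c1ccccc1)(c1ccccc1)c1ccccc1`

The organic partner is a vinyl group on a five-membered thiolactone ring, and it sits side-on on cobalt through C5 and C6. That ring holds sulfur, a thioester carbonyl, and a carbon-carbon double bond bearing a hydroxyl and a methyl group. The vinyl group hangs from the ring carbon bonded to sulfur, and that carbon also carries a second methyl group. Here is the step on that cobalt hydride complex.

`[CoH:4]<-1(<-[CH:5](=[CH2:6]1)[C@@]1(C)C(O)=C(C)C(S1)=O)(<-[C-]#[O+])(<-[C-:3]#[O+])<-[P:1](c1ccccc1)(c1ccccc1)c1ccccc1>>[Co:4](<-[C-]#[O+])([CH2:6][CH2:5][C@]1(C)SC(C(C)=C1O)=O)(<-[C-:3]#[O+])<-[P:1](c1ccccc1)(c1ccccc1)c1ccccc1`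

What happens here is a hydride shift from cobalt to the inner carbon of a bound alkene. An arrow in the drawing shows a ligand atom that lends electrons to the metal, and neighbouring carbons with arrows are held side-on as one unit. At the start Co4 holds triphenylphosphine and two carbon monoxide ligands. H4 is the hydride on that same metal, and it is the atom that travels, from Co4 to C5. In the end drawing, C6 is bonded to Co4 as the end of an alkyl chain, C5 carries the former H4, and the thiolactone ring sits on C5 untouched. The phosphine and both carbon monoxide ligands appear on both sides, with one carbon monoxide labelled through C3. C5-H4 forms while Co4-H4 and Co4-C5 turn into an agostic contact. Both geometries and energies were produced by the neural network potential OrbMol v2; OrbMol v2 was fitted to ωB97M-V/def2-TZVPD, and a small network trained at this level on similar steps corrected energies and geometries alike.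

Is the alkene in line for the shift? At the start the alkene is already lined up with the bond from Co4 to H4. What stands opposite the hydride on cobalt? At the start P1 stands opposite H4 on Co4, and at the end it still stands opposite H4. Does the metal keep any hold on H4 after the shift? At the end H4 and C5 are held by Co4 in an agostic contact, which the drawing leaves out.

The moving hydrogen comes first. C5-H4 is 1.62 Å at the saddle and 1.25 Å after the step. At the transition state Co4-H4 comes to 1.49 Å; it is 1.47 Å before the step and 1.60 Å after the step. Before the step Co4-C5 is 2.19 Å, at the transition state 2.12 Å, after the step 2.13 Å. The vinyl carbons come next. C5-C6 measures 1.40 Å at the saddle point, against 1.37 Å before the step and 1.46 Å after the step, and at the transition state Co4-C6 is 2.07 Å, after the step 1.98 Å. The other ligands follow. Co4-P1 is 2.21 Å before the step, 2.17 Å in the transition state and 2.14 Å after the step, and at the saddle point Co4-C3 comes to 1.79 Å; it is 1.77 Å before the step and 1.82 Å after the step.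

Now the energies. Barriers count from the starting minimum, in gas-phase electronic energy. Going forward, the step meets a 3.1 kcal/mol barrier. The path began from a single initial conformer. End minus start comes to 0.5 kcal/mol, and the two count as level. In one direction, forward or back, the barrier lies near the method's error. Zero-point energy is left out of the electronic energies, while a hydrogen moves in this step.

Which spin state do the points share? The complex was treated as a singlet throughout. How many ligand arrangements went in? One arrangement of the ligands was computed. Was another site on the partner tried as the reacting group? No other reactive group of the molecule was tried. The other steps of the cycle were left out. The calculation did not choose which carbon ends on cobalt; the drawing set it.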